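`Clc1cccc([N:4]=[N+:6]=[N-:1])c1.O=C(C(F)(F)F)[CH:2]=[CH2:8]`

Notes to self, on this one step: start from the ring of five reacting atoms at the saddle point, N4, N6, N1, C8 and C2, and from the step as drawn, `Clc1cccc([N:4]=[N+:6]=[N-:1])c1.O=C(C(F)(F)F)[CH:2]=[CH2:8]>>O=C(C(F)(F)F)[C@@H:2]1[N:4](c2cccc(Cl)c2)[N:6]=[N:1][CH2:8]1`. As drawn, from left to right, this step is a 1,3-dipolar cycloaddition of an azide to an alkene.

Reading off the drawing: the azide is the chain N4, N6, N1, with the chlorophenyl ring on N4 and N1 at the open end. The alkene is C2 and C8. C2 carries the carbonyl group with its trifluoromethyl group, and C8 is a methylene end. Two bonds form: N4-C2 joins the nitrogen bearing the chlorophenyl ring to the carbon bearing the carbonyl group, and N1-C8 joins the open-end nitrogen to the methylene end. C2-C8 drops to a single bond, and N4-N6 drops to a single bond. The drawn product is a five-membered ring of N4, N6, N1, C8 and C2, with a double bond between N6 and N1. The chlorophenyl ring stays on N4 and the carbonyl group stays on C2.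

The saddle point and the minima on both sides were optimised at B3LYP-D3(BJ)/def2-SVP, in gas phase, and the saddle point is s-trans: the oxygen of the carbonyl group on C2 lies on the side of its bond to C2 away from the double bond C2-C8. Every other level here is a single point on those geometries.

Two open questions. How high is the barrier at the geometry's own level, and what do the other levels make of the same structures?

Unless the sentence names something else, read every energy as electronic energy at B3LYP-D3(BJ)/def2-SVP in the gas phase and every barrier as measured from the separated molecules. For the saddle point the calculation finds a barrier that comes to 9.4 kcal/mol above the separated molecules, in electronic energy at B3LYP-D3(BJ)/def2-SVP in the gas phase. The whole step, from the azide and the alkene to the ring, comes with a reaction energy that comes to -24.8 kcal/mol between the separate, relaxed molecules of the two sides, in electronic energy at B3LYP-D3(BJ)/def2-SVP in the gas phase.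

Next, same basis set, another functional. The saddle point now stands at a barrier that comes to 9.3 kcal/mol above the separated molecules, in electronic energy at PBE0-D3(BJ)/def2-SVP//B3LYP-D3(BJ)/def2-SVP in the gas phase. For the whole step, the single points give a reaction energy that comes to -32.5 kcal/mol between the separate, relaxed molecules of the two sides, in electronic energy at PBE0-D3(BJ)/def2-SVP//B3LYP-D3(BJ)/def2-SVP in the gas phase. What is the shift? From B3LYP-D3(BJ)/def2-SVP to PBE0-D3(BJ)/def2-SVP//B3LYP-D3(BJ)/def2-SVP the barrier, counted from the separated molecules, moves by 0.1 kcal/mol: the two values count as about the same; both barriers are in electronic energy in the gas phase.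

Now keep that functional and change the basis set. Here the saddle point has a barrier that comes to 13.2 kcal/mol above the separated molecules, in electronic energy at PBE0-D3(BJ)/def2-TZVP//B3LYP-D3(BJ)/def2-SVP in the gas phase. The step as a whole has a reaction energy that comes to -26.9 kcal/mol between the separate, relaxed molecules of the two sides, in electronic energy at PBE0-D3(BJ)/def2-TZVP//B3LYP-D3(BJ)/def2-SVP in the gas phase. And the shift? From B3LYP-D3(BJ)/def2-SVP to PBE0-D3(BJ)/def2-TZVP//B3LYP-D3(BJ)/def2-SVP the barrier, counted from the separated molecules, rises by 3.8 kcal/mol; both barriers are in electronic energy in the gas phase.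

Last comes a different functional and a different basis set at once. On the same structures the saddle point has a barrier that comes to 14.8 kcal/mol above the separated molecules, in electronic energy at M06-2X/6-311+G(d,p)//B3LYP-D3(BJ)/def2-SVP in the gas phase. For the whole step there is a reaction energy that comes to -27.0 kcal/mol between the separate, relaxed molecules of the two sides, in electronic energy at M06-2X/6-311+G(d,p)//B3LYP-D3(BJ)/def2-SVP in the gas phase. The shift for this one? From B3LYP-D3(BJ)/def2-SVP to M06-2X/6-311+G(d,p)//B3LYP-D3(BJ)/def2-SVP the barrier, counted from the separated molecules, rises by 5.4 kcal/mol; both barriers are in electronic energy in the gas phase.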